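How far apart do the barriers of the step between ethanol and pivalaldehyde lie in two kinds of calculation, and what should I allow for on another step of its kind? Let us take it patiently and begin with the drawing, `C[CH2:4][OH:8].CC(C)(C)[CH:3]=[O:9]>>CC(C)(C)[CH:3]([O:9][CH2:4]C)[OH:8]`: a tert-butyl group and a hydrogen sit on the aldehyde carbon C3, which is doubly bonded to O9, and a methyl group and two hydrogens sit on C4, which is bonded to the hydroxyl oxygen O8. Two carbon-oxygen bonds form, a carbon-oxygen bond breaks and a carbon-oxygen double bond becomes a single bond: this step and the other members of its class, steps that start from two molecules, taken from a public data set and computed anew, share this pattern of bonds. The class takes in which changing bonds share an atom and leaves out all else in a structure; in size the members go up to 10 non-hydrogen atoms. The molecule that holds C4 and O8 is ethanol, `C[CH2:4][OH:8]`, and the one that holds C3 and O9 is pivalaldehyde, `CC(C)(C)[CH:3]=[O:9]`. The hydroxyl oxygen O8 bonds to the aldehyde carbon, and C3-O8 forms. The ethyl group parts from that oxygen when C4-O8 breaks, and its carbon C4 bonds to the aldehyde oxygen, so O9-C4 forms. C3-O9 drops to a single bond. At the saddle point the reacting atoms form a ring of four atoms. In the product, `C[CH2:4][O:9][CH:3]([OH:8])C(C)(C)C`, C3 bears a hydroxyl group through O8 and an ethoxy group through O9, beside its tert-butyl group and hydrogen. The geometries come from B3LYP-D3(BJ)/def2-SVP; the barriers, electronic energies in the gas phase, count from the separated molecules. This step's barrier reads 57.9 kcal/mol at B3LYP-D3(BJ)/def2-SVP and 62.5 kcal/mol at ωB97M-V/def2-TZVP, a move by +4.6 kcal/mol. For that change the class's median is +2.9 kcal/mol over 102 steps computed alike; eight of ten lie between +1.4 kcal/mol and +4.6 kcal/mol; this step lies at the upper edge of that span. For a next step computed alike expect the barrier at ωB97M-V/def2-TZVP within 1.7 kcal/mol of its barrier at B3LYP-D3(BJ)/def2-SVP plus the class's median: of the steps counted, eight of ten or more bear that out. Taken as it is, this step's barrier at B3LYP-D3(BJ)/def2-SVP misses the one at ωB97M-V/def2-TZVP by 4.6 kcal/mol; once the median is added the distance is 1.7 kcal/mol (the sum: 60.8 kcal/mol): within the allowance. This step belongs to the 102 steps counted.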